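What is the barrier of the step `n12nc(-c3ccccc3)oc1[n:6]cc(-n1ccc3ccccc31)c2=O.C[CH2:9][Br:2]>>c1ccc2n(-c3c[n+:6](c4n(c3=O)nc(o4)-c3ccccc3)[CH2:9]C)ccc2c1.[Br-:2]`, and which number does that word stand for? N6-C9 has to form and C9-Br2 has to break. The change drawn is a substitution of halide by a pyridine-type nitrogen. N6 is a ring nitrogen of the substrate, bonded to two ring carbons, and C9 is the carbon of the bromoethane that bears Br2. In the products N6 carries the ethyl group and a formal positive charge, and Br2 stands alone as bromide. One saddle point lies between these two sides, but how many figures describe its height? Which kind of energy is meant, and from which zero is the count made?

In all that comes, the scale is gas-phase electronic energy, from the isolated molecules, unless noted. The geometries and energies were computed with OrbMol v2, a neural network potential. Bare electronic energy gives the step a barrier of 35.4 kcal/mol, in electronic energy, above the separated molecules. The next kind on hand is free energy, with the low modes treated after Grimme. In that treatment each vibration counts as something between an oscillator and a free rotor, the softer the vibration the closer to the rotor. With it, this step carries a barrier of 48.0 kcal/mol, in free energy (1 atm, 298 K, low modes treated after Grimme), above the isolated molecules. Placed beside the electronic figure, free energy instead of electronic energy lifts the barrier measured from the isolated molecules by 12.6 kcal/mol. The path was traced from a single initial conformer.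

Now the zero. The two partners can be taken apart from each other, as in the figures so far, or held as one bound pair in a minimum of their own. That second zero gives the step a barrier of 39.7 kcal/mol, in electronic energy, above the complex of both partners. The electronic barrier is 4.3 kcal/mol higher from the complex of both partners than from the separate molecules. In free energy the same choice gives a barrier of 40.7 kcal/mol, in free energy, above the partners' complex. The potential approximates ωB97M-V/def2-TZVPD.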